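`C=C[C:1]#[N+:5][O-:7].CC(C)(C)[C:9]#[CH:2]`

On the nitrile oxide `C=C[C:1]#[N+:5][O-:7]` a vinyl group sits on C1, C1 is triple-bonded to N5, and N5 carries O7; N5 bears the formal positive charge and O7 the formal negative one. This partner is the same in all four members. The other partner is a terminal alkyne in which C2 bears a hydrogen and C9 bears the group that varies. In the tert-butyl alkyne `[CH:2]#[C:9]C(C)(C)C`, C9 is bonded to a carbon that carries three methyl groups. In the methoxy alkyne `[CH:2]#[C:9]OC`, C9 is bonded directly to an oxygen atom. In the dimethoxyboryl alkyne `[CH:2]#[C:9]B(OC)OC`, C9 is bonded to a boron atom that carries two methoxy groups. In the methoxymethyl alkyne `[CH:2]#[C:9]COC`, C9 is bonded to a methylene carbon, and the ether oxygen stands one atom away from that carbon. By the atom attached to C9 the members fall into three sets: carbon for the tert-butyl and methoxymethyl members, oxygen for the methoxy member, boron for the dimethoxyboryl member.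

The reaction as drawn for the tert-butyl member is `C=C[C:1]#[N+:5][O-:7].CC(C)(C)[C:9]#[CH:2]>>C=C[c:1]1[n:5][o:7][cH:2][c:9]1C(C)(C)C`. Two bonds form in every member, C1-C9 and O7-C2, and the reacting atoms make up a ring of five atoms at the transition state. The product of that member, `C=C[c:1]1[n:5][o:7][cH:2][c:9]1C(C)(C)C`, is an isoxazole with the vinyl group on C1, the tert-butyl group on the neighbouring C9, and the hydrogen on C2 next to O7. The varied group therefore stands directly on one end of the new C1-C9 bond in each member.

From these structures the forecaster reasoned that two things would decide the ordering: how each group would polarise the alkyne and how much size it would bring to the forming C1-C9 bond. The forecaster expected the empty orbital on boron to drain electron density from the triple bond. The forecaster reasoned that C2 would then become the electron-poor end for the nucleophilic O7 and that the electrophilic C1 would meet the richer C9. The forecaster expected that the dimethoxyboryl member would have the lowest barrier. The forecaster judged that the methoxymethyl group would act like a plain small alkyl group and that this member would come second. The forecaster argued that the methoxy group would push electron density toward C2 and would leave C9 electron-poor. That polarisation would be a mismatch for this path, and it should raise the barrier even with so small a group. The forecaster judged that the three methyl groups of the tert-butyl group would cost the most at the forming C1-C9 bond and that this member would come last.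

Here the level is ωB97M-V/def2-TZVP//B3LYP-D3(BJ)/def2-SVP in the gas phase, energies are told in electronic energy and a barrier is measured from the separated molecules, save where something else is named. On the height of the four barriers, the blind forecast that the barriers would rise in the order the dimethoxyboryl member, the methoxymethyl member, the methoxy member and the tert-butyl member holds: in rising order of the barrier in electronic energy above the separated molecules at ωB97M-V/def2-TZVP//B3LYP-D3(BJ)/def2-SVP in the gas phase: the dimethoxyboryl member, 12.8 kcal/mol; the methoxymethyl member, 14.2 kcal/mol; the methoxy member, 16.0 kcal/mol; the tert-butyl member, 19.5 kcal/mol. In the calculation these four span a range of 6.7 kcal/mol between the lowest and the highest value of the barrier in electronic energy above the separated molecules at ωB97M-V/def2-TZVP//B3LYP-D3(BJ)/def2-SVP in the gas phase in the series. A second set of barriers stands beside them. The calculation also yields a barrier for the tert-butyl member of 15.1 kcal/mol in electronic energy above the separated molecules at B3LYP-D3(BJ)/def2-SVP in the gas phase. With oxygen on C9 there is a barrier for the methoxy member of 11.3 kcal/mol in electronic energy above the separated molecules at B3LYP-D3(BJ)/def2-SVP in the gas phase. With boron on C9 comes a barrier for the dimethoxyboryl member of 8.8 kcal/mol in electronic energy above the separated molecules at B3LYP-D3(BJ)/def2-SVP in the gas phase. The ether group on its methylene link has a barrier for the methoxymethyl member of 9.0 kcal/mol in electronic energy above the separated molecules at B3LYP-D3(BJ)/def2-SVP in the gas phase. This second set spans a range of 6.3 kcal/mol between the lowest and the highest value of the barrier in electronic energy above the separated molecules at B3LYP-D3(BJ)/def2-SVP in the gas phase in the series.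

Now the reaction energy, a quantity for the whole step. In rising order of the reaction energy in electronic energy between the separate, relaxed molecules of the two sides at ωB97M-V/def2-TZVP//B3LYP-D3(BJ)/def2-SVP in the gas phase: the methoxy member, -87.7 kcal/mol; the methoxymethyl member, -84.9 kcal/mol; the tert-butyl member, -80.3 kcal/mol, and the dimethoxyboryl member, -79.6 kcal/mol, about the same. Does the reaction energy go along with the barrier in these four members? Among the four members, in three of the five pairs that differ in both, the lower barrier in electronic energy above the separated molecules at ωB97M-V/def2-TZVP//B3LYP-D3(BJ)/def2-SVP in the gas phase goes with the higher reaction energy between the separate, relaxed molecules of the two sides, in the other two with the lower: the two do not go one way together; in one further pair the barrier differs though the reaction energy does not.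

The next quantity is the length of C1-C9 at the transition state. In rising order of the length of C1-C9 at the transition state: the methoxy member, 2.19 Å; the methoxymethyl member, 2.25 Å, and the dimethoxyboryl member, 2.26 Å, about the same; the tert-butyl member, 2.33 Å. Does the C1-C9 distance at the transition state go along with the barrier? Among the four members, in three of the five pairs that differ in both, the lower barrier in electronic energy above the separated molecules at ωB97M-V/def2-TZVP//B3LYP-D3(BJ)/def2-SVP in the gas phase goes with the shorter C1-C9 distance at the transition state, in the other two with the longer: the two do not go one way together; in one further pair the barrier differs though that distance does not.

The other new bond is O7-C2, and its length at the transition state comes next. In rising order of the length of O7-C2 at the transition state: the dimethoxyboryl member, 2.22 Å, and the tert-butyl member, 2.22 Å, about the same; the methoxymethyl member, 2.27 Å; the methoxy member, 2.39 Å. Does the O7-C2 distance at the transition state go along with the barrier? Among the four members, in three of the five pairs that differ in both, the lower barrier in electronic energy above the separated molecules at ωB97M-V/def2-TZVP//B3LYP-D3(BJ)/def2-SVP in the gas phase goes with the shorter O7-C2 distance at the transition state, in the other two with the longer: the two do not go one way together; in one further pair the barrier differs though that distance does not.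

The remaining quantity is bond order. The bond orders are of Wiberg's kind, in the IAO basis, at B3LYP-D3(BJ)/def2-SVP. The transition state is early in all four members. For the two new bonds of the tert-butyl alkyne, C1-C9 has covered 22% of the way to its product bond order at the transition state of the tert-butyl member, while O7-C2 has covered 20% of the way to its product bond order. C1-C9 and O7-C2 are about equally far along at the transition state of the tert-butyl member. The boron-bearing partner gives a second case: C1-C9 has covered 21% of the way to its product bond order at the transition state of the dimethoxyboryl member, and O7-C2 has covered 20% of the way to its product bond order. Again, C1-C9 and O7-C2 are about equally far along at the transition state of the dimethoxyboryl member. Turning to the ether with its methylene link, C1-C9 has covered 22% of the way to its product bond order at the transition state of the methoxymethyl member, and O7-C2 has covered 19% of the way to its product bond order. At the transition state of the methoxymethyl member, C1-C9 and O7-C2 are about equally far along. With oxygen directly on C9, C1-C9 has covered 22% of the way to its product bond order at the transition state of the methoxy member, and O7-C2 has covered 17% of the way to its product bond order.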